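A: Take `Clc1ccc([C@@H:4]2[CH:6]=[CH:1][CH2:9][N:5]=[N:3]2)cc1`, a six-membered ring as drawn. C4 carries a hydrogen and the para-chlorophenyl group, and it is bonded to N3. C9 is a methylene end, bonded to N5. The two nitrogens share a double bond, and C6 and C1 share the ring's other double bond.

B: Which bonds have to change to get from there to `C=C/C=C\c1ccc(Cl)cc1` and `N#N`?

A: C4-N3 and C9-N5 break. C4-C6 and C1-C9 rise to double bonds, C6-C1 drops to a single bond, and N5-N3 becomes the triple bond of dinitrogen.

A: As drawn, from left to right, this step is a retro-Diels-Alder loss of dinitrogen from a 3,6-dihydropyridazine to a diene.

B: Where do the structures of the calculation come from?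

A: The saddle point and the minima on both sides were optimised at B3LYP-D3(BJ)/def2-SVP. Every other level here is a single point on those geometries.

B: Then two questions are open. How high is the barrier at each level, and how far apart do the levels put it?

A: What follows is electronic energy at B3LYP-D3(BJ)/def2-SVP in the gas phase wherever nothing else is named, with each barrier counted from the reactant at its lowest located minimum. The step has a barrier of 8.6 kcal/mol in electronic energy above the reactant at its lowest located minimum at B3LYP-D3(BJ)/def2-SVP in the gas phase.

B: And the single points?

A: One single point yields a barrier of 11.5 kcal/mol in electronic energy above the reactant at its lowest located minimum at M06-2X/def2-TZVP//B3LYP-D3(BJ)/def2-SVP in the gas phase. The other yields a barrier of 12.4 kcal/mol in electronic energy above the reactant at its lowest located minimum at PBE0-D3(BJ)/def2-SVP//B3LYP-D3(BJ)/def2-SVP in the gas phase.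

B: What about the two sides of the reaction, the ring against the diene and dinitrogen?

A: The step has a reaction energy in electronic energy between the separate, relaxed molecules of the two sides at B3LYP-D3(BJ)/def2-SVP in the gas phase that comes to -35.0 kcal/mol. One single point yields a reaction energy in electronic energy between the separate, relaxed molecules of the two sides at M06-2X/def2-TZVP//B3LYP-D3(BJ)/def2-SVP in the gas phase that comes to -40.2 kcal/mol. The other yields a reaction energy in electronic energy between the separate, relaxed molecules of the two sides at PBE0-D3(BJ)/def2-SVP//B3LYP-D3(BJ)/def2-SVP in the gas phase that comes to -27.1 kcal/mol.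

B: Back to the barrier. How far does each single point stand from the level of the geometry?

A: Set against B3LYP-D3(BJ)/def2-SVP, M06-2X/def2-TZVP//B3LYP-D3(BJ)/def2-SVP raises the barrier, counted from the reactant at its lowest located minimum, by 3.0 kcal/mol, both in electronic energy in the gas phase.

B: And the other one?

A: Set against B3LYP-D3(BJ)/def2-SVP, PBE0-D3(BJ)/def2-SVP//B3LYP-D3(BJ)/def2-SVP raises the barrier, counted from the reactant at its lowest located minimum, by 3.9 kcal/mol, both in electronic energy in the gas phase.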